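Across this step every bond stays in place, and start and end share one drawing: `[CH2:1]1[CH2:7][N:9]([c:10]2[cH:11]ccc(F)c2)[C:6]([CH2:3][N:4]1[c:8]1c(cnc(n1)-c1cn(C)nc1)C#N)([CH3:2])[CH3:5]`. The moving part is the saturated ring C1-C7-N9-C6-C3-N4, which holds the nitrogens N4 and N9 opposite each other. What happens here is a piperazine ring leaving its chair. N4 carries the pyrimidine through C8-N4, N9 carries the fluorophenyl ring through N9-C10, and C6, between N9 and C3, bears the methyl groups C2 and C5. The pyrimidine also carries a nitrile and a methylated pyrazole, both outside the moving part. Geometries and energies were computed with a neural network potential named OrbMol v2. C5 on C6 is equatorial and C2 on C6 is axial in the starting chair. Whether this chair is the lower of the two was not computed.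

The forecaster saw the drawing and the motion and reasoned from the contrast between the nitrogens. It judged N4, bonded to the electron-poor carbon C8, to be almost flat, with its lone pair spread into the pyrimidine, and took that flatness as a head start toward ring twisting at little torsional cost. At N9 it saw severe crowding beside the quaternary C6, where the aryl group could not lie comfortably near both methyls, turned out of conjugation and left N9 more pyramidal. It also reasoned that the axial methyl C2 pressed across the ring face, destabilising the starting chair, and that part of this strain eased as C2 swung outward. Against these gains it set the eclipsing along C6-N9 and C6-C3 in the transition region, where the methyls had to pass the aryl group, a cost that kept the barrier from collapsing. On balance it placed the barrier somewhat below that of a plain carbon ring.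

The calculation then followed the ring from its first minimum through one saddle point. The two minima are a chair and a boat-like form. The inverted chair lies beyond this step and was not calculated. In the chair the sum of the three bond angles at N4 is about 360°, at the saddle point 360°, in the boat-like form about 360°. Along the path, the group joined through C8-N4 turns as well, and the group joined through N9-C10 turns as well. At the transition state the departure from flat about N9-C10 comes to about 55°. Counting starts at the first minimum, in gas-phase electronic energy. This step has a barrier of 8.3 kcal/mol. The path started from one starting conformer. The end minus the start comes to 0.7 kcal/mol, and the two count as level. The potential approximates ωB97M-V with def2-TZVPD. Set beside the calculation, the forecast receives one verdict. On the barrier the forecaster offered 8.5 kcal/mol, which is 0.2 kcal/mol too high.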